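`C[C:3]#[N+:9][O-:2].C1CC1[C:6]#[CH:5]`

C6 carries the varied group in both drawings, cyclopropyl in `C[C:3]#[N+:9][O-:2].C1CC1[C:6]#[CH:5]>>C[c:3]1[n:9][o:2][cH:5][c:6]1C1CC1` and dimethoxyboryl in `C[C:3]#[N+:9][O-:2].COB(OC)[C:6]#[CH:5]>>COB(OC)[c:6]1[c:3](C)[n:9][o:2][cH:5]1`. C5 carries just its hydrogen, C3 carries a methyl group, and C3 is joined through N9 to O2. The nitrile oxide partner is the same molecule in both reactions. Two bonds form, C3-C6 and O2-C5, and the product ring has five atoms. The one change sits directly on an atom that gains a bond.

The forecaster thought the cyclopropyl alkyne would behave like an alkyl-substituted alkyne, with no special electronic help. It reasoned that the empty orbital on boron should lower the acceptor orbital of the alkyne and polarise the triple bond. The forecaster expected the dimethoxyboryl member to have the lower barrier, and it reasoned that the two methoxy groups would damp the gap.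

The setting, unless another is named: electronic energy, ωB97M-V/def2-TZVP//B3LYP-D3(BJ)/def2-SVP, the gas phase, with a barrier measured from the separated molecules. On the order of the two, the blind forecast that the dimethoxyboryl member would have the lower barrier holds: the barrier in electronic energy above the separated molecules at ωB97M-V/def2-TZVP//B3LYP-D3(BJ)/def2-SVP in the gas phase for the dimethoxyboryl member, 11.9 kcal/mol, is lower than that for the cyclopropyl member, 16.8 kcal/mol. The blind forecast of 3.0 kcal/mol for the gap by which the dimethoxyboryl member would lie below the other, both barriers taken in electronic energy above the separated molecules at ωB97M-V/def2-TZVP//B3LYP-D3(BJ)/def2-SVP in the gas phase, came out 1.9 kcal/mol too small, which counts as a hit. In the calculation, the barrier in electronic energy above the separated molecules at ωB97M-V/def2-TZVP//B3LYP-D3(BJ)/def2-SVP in the gas phase of the cyclopropyl member lies 4.9 kcal/mol above that of the dimethoxyboryl member. Beside that, the barrier in electronic energy above the separated molecules at B3LYP-D3(BJ)/def2-SVP in the gas phase for the cyclopropyl member, 12.9 kcal/mol, is higher than that for the dimethoxyboryl member, 8.3 kcal/mol.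

Now each transition state, taken from where the group sits. A note to self on terms: by bond order is meant the Wiberg bond order in the IAO basis, by charge the IAO charge, at B3LYP-D3(BJ)/def2-SVP. The transition state is early in both members.

The group stands on C6. The bond to ask about next is C3-C6. The optimised structures have C3-C6 measuring 2.23 Å at the transition state of the cyclopropyl member and C3-C6 measuring 2.26 Å at the transition state of the dimethoxyboryl member. For O2-C5, the other new bond, at the terminal carbon, O2-C5 at the transition state of the cyclopropyl member, 2.30 Å, is longer than that bond at the transition state of the dimethoxyboryl member, 2.19 Å.

How evenly do the two bonds form within each member? At the transition state of the cyclopropyl member, C3-C6 and O2-C5 are about equally far along, and O2-C5 and C3-C6 are about equally far along at the transition state of the dimethoxyboryl member.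

Where does each step end, once the ring has closed? The reaction energy in electronic energy between the separate, relaxed molecules of the two sides at ωB97M-V/def2-TZVP//B3LYP-D3(BJ)/def2-SVP in the gas phase for the dimethoxyboryl member, -80.8 kcal/mol, is higher than that for the cyclopropyl member, -82.0 kcal/mol.

Back to the transition states for the charges, one reacting atom at a time. At C6, the atom that holds the group, the charge on C6 at the transition state of the cyclopropyl member, -0.07 e, is more positive than that at the transition state of the dimethoxyboryl member, -0.20 e. C3, its new neighbour, shows a charge of 0.04 e on C3 at the transition state of the cyclopropyl member and a charge of 0.06 e on C3 at the transition state of the dimethoxyboryl member. At O2, the charge on O2 at the transition state of the dimethoxyboryl member, -0.31 e, and that at the transition state of the cyclopropyl member, -0.32 e, are about the same. That leaves C5, the terminal carbon, where the charge on C5 at the transition state of the dimethoxyboryl member, -0.14 e, is more positive than that at the transition state of the cyclopropyl member, -0.19 e.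

And the barrier beside the charge on C5?

In this pair the lower barrier in electronic energy above the separated molecules at ωB97M-V/def2-TZVP//B3LYP-D3(BJ)/def2-SVP in the gas phase goes with the less negative charge on C5 at the transition state.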